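Nitrile oxide cycloaddition, notes for later. One partner is `Cl[C:1]#[N+:2][O-:8]`: C1 carries the chlorine and a triple bond to N2, N2 is drawn with a formal plus, and O8 hangs on N2 with a formal minus. The other is `CC(C)(C)C(=O)[CH:9]=[CH2:5]`: a ketone with a tert-butyl group on one side of the carbonyl and a vinyl group on the other. C9 is the vinyl carbon joined to the carbonyl carbon, with one hydrogen; C5 is the methylene end, with two hydrogens. So the two alkene carbons differ as drawn: one bears the acyl group, the other bears hydrogens alone. The three-atom partner has different ends too: carbon on one side, oxygen on the other, N2 between them.

Which end meets which? The product as drawn is `CC(C)(C)C(=O)[C@@H:9]1[O:8][N:2]=[C:1](Cl)[CH2:5]1`. Read round the ring: C9, O8, N2, C1, C5 and back to C9, five atoms in all. O8 is now bonded to C9, the carbon with the ketone on it, and C1, still with its chlorine, is bonded to C5, now a ring methylene. The ketone and its tert-butyl group stay on C9 as one substituent, drawn the same on both sides of the arrow. C9 is a stereocentre in the product as drawn, with a hydrogen, the ring oxygen, the ring methylene and the ketone carbon on it. The product carries no formal charges. At the saddle point the reacting atoms form a ring of five atoms, and the ketone carbonyl is s-cis to the reacting C5-C9 double bond. Everything from here on belongs to that one saddle point.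

No structure was relaxed in a solvent: each number there rests on single points at the gas-phase geometries and is set against the gas phase; energies are electronic, at B3LYP-D3(BJ)/def2-SVP, the barrier counted from the complex of the two partners; 0.5 kcal/mol or less counts as about the same. The calculation gives this cycloaddition a barrier of 7.7 kcal/mol in the gas phase. In the conductor-like model acetonitrile lowers the barrier by 0.2 kcal/mol and toluene lowers it by 0.1 kcal/mol: both count as about the same as in the gas phase. In SMD acetonitrile lowers the barrier by 0.8 kcal/mol and toluene lowers it by 0.4 kcal/mol: the second counts as about the same as in the gas phase. Between the conductor-like model and SMD the barrier differs most for acetonitrile: by 0.6 kcal/mol, SMD's being the lower. By charge is meant the IAO charge. The labelled atoms are C1 and N2 of the nitrile oxide, O8 its oxygen, and C9 and C5 the two alkene carbons; at them C1-C5 and O8-C9 form, C5-C9 drops to a single bond, C1-N2 drops to a double bond, and O8-N2 is drawn single on both sides. The labelled atoms bear 0.18 e less charge, whatever its sign, at the transition state than at the reactant end of the path. Of every 100 steps computed alike whose labelled atoms bear over 0.10 e less charge, signs aside, at the transition state, acetonitrile in the conductor-like model lowers the barrier in 31, leaves it about the same in 36 and raises it in 33: this step is one of the 36 with about the same barrier; in SMD acetonitrile lowers this step's barrier.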